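Let us begin with what the forecaster could see: the structures, the bonds that change, the level and the medium, and nothing of the calculation, neither an energy nor a length. On the board we have `C=C[CH2:8][N:7](C)[C:1](N)=O>>C=C/[CH:8]=[N:7]\C.N[CH:1]=O`. Reading the left side, C8 carries H8 and a vinyl group, N7 carries a methyl group and joins C8 to the carbonyl carbon C1, and C1 also bears an amino group. Reading across the arrow, the C1-H8 bond forms, the C8-H8 bond breaks, the N7-C1 bond breaks, and C8-N7 rises to a double bond. The two fragments that leave are an imine still carrying its vinyl group on C8 and a formamide with the former H8 on C1. At the transition state the reacting atoms form a ring of four atoms: C8, H8, C1 and N7.

The forecaster pictured H8 moving as a hydride from C8 to C1 across that ring. It reasoned that this four-center transfer should be costly. The hydride would have to bridge two carbons one atom apart through nitrogen, and the overlap along the way should be poor. The forecaster judged the whole fragmentation to be clearly uphill, so the transition state should lie on the product side. N7-C1 would then be largely broken, and the hydride would have largely crossed. The forecaster guessed a figure for the barrier and for the distances C1-H8 and C8-H8 at the transition state. It expected that transition state to be late.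

Now we turn to the calculation. The level is ωB97M-V/def2-TZVP//B3LYP-D3(BJ)/def2-SVP in the gas phase and the energies are given in electronic energy, unless something else is named; a barrier is counted from the minimum at the reactant end of the path. How high is the climb? The computed answer is a barrier of 95.3 kcal/mol in electronic energy above the minimum at the reactant end of the path at ωB97M-V/def2-TZVP//B3LYP-D3(BJ)/def2-SVP in the gas phase. The blind forecast of 61.0 kcal/mol for the barrier in electronic energy above the minimum at the reactant end of the path at ωB97M-V/def2-TZVP//B3LYP-D3(BJ)/def2-SVP in the gas phase was 34.3 kcal/mol too low. Across the whole step we then have a 20.4 kcal/mol reaction energy in electronic energy between the minima at the two ends of the path at ωB97M-V/def2-TZVP//B3LYP-D3(BJ)/def2-SVP in the gas phase.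

What sort of point stands at the top of that climb? The optimised structure has a single imaginary frequency of 1364i cm-1, and the path has a single stage.

Next come H8 and its two carbons. At the receiving carbon the path closes with a C1-H8 distance of 1.12 Å at the product end of the path. The top of the climb has a C1-H8 distance of 1.35 Å at the transition state. The forecast of 1.30 Å for C1-H8 was 0.05 Å too short, which counts as a hit. At the carbon giving H8 up, the path opens with a C8-H8 distance of 1.10 Å at the reactant end of the path, and the calculation next places a C8-H8 distance of 1.71 Å at the transition state. The forecast of 1.45 Å for C8-H8 was 0.26 Å too short. That brings us to the bond from N7 to C1, with an N7-C1 distance of 1.38 Å at the reactant end of the path and then an N7-C1 distance of 1.58 Å at the transition state.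

Which motions make up the imaginary mode? C1-H8 makes up 59% of the stretching of the three forming and breaking bonds in the imaginary mode, and C8-H8 makes up 40% of the stretching of the three forming and breaking bonds in the imaginary mode. N7-C1 makes up 2% of the stretching of the three forming and breaking bonds in the imaginary mode.

Let us also follow the electrons. Bond orders are Wiberg bond orders in the IAO basis and charges are IAO charges, at B3LYP-D3(BJ)/def2-SVP. Watching H8 itself, we start from 0.14 e on H8 at the reactant end of the path and arrive at -0.02 e on H8 at the transition state. On C8 we go from -0.14 e on C8 at the reactant end of the path to 0.08 e on C8 at the transition state.

How far has each bond come? The bond orders on the board are a C1-H8 bond order of 0.53, a C8-H8 bond order of 0.25 and an N7-C1 bond order of 0.75. The fourth side of the ring has a C8-N7 bond order of 1.24. C1-H8 has made 60% of its change in bond order, and C8-H8 has made 73% of its change in bond order. N7-C1 has made 35% of its change in bond order, and along the path N7-C1 lags behind C8-H8. N7-C1 is thus less broken at the transition state than the forecaster expected. The three forming and breaking bonds have made 56% of their change in bond order on average at the transition state, with a synchronicity of 0.81 at the transition state. On the overall look of the structure, the blind forecast that the transition state would be late does not hold: this is a central transition state.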